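Which bonds come apart in this oxygen-bridged bicycle, and what stands on each side of the step?

Start from the groups at the reacting atoms, and take the step as drawn: `FC(F)(F)c1ccc([C:2]2=[CH:8][C@H:1]3O[C@@H:3]2[CH:7]=[CH:9]3)cc1>>FC(F)(F)c1ccc(-[c:2]2[cH:8][cH:1]o[cH:3]2)cc1.[CH:9]#[CH:7]`. As drawn, from left to right, this step is a retro-Diels-Alder loss of an alkyne from a 7-oxanorbornadiene to a furan.

C1 and C3 are the two bridgeheads, each bonded to the ring oxygen and each bound to one end of the C7-C9 double bond: C1 to C9, C3 to C7. Each of these four carbons carries one hydrogen. Next to C3 stands C2, which bears the aryl group, a phenyl ring with a trifluoromethyl group para to C2. Next to C1 stands C8, which bears a hydrogen.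

On the left is one molecule, the bicyclic reactant `FC(F)(F)c1ccc([C:2]2=[CH:8][C@@H:1]3[CH:9]=[CH:7][C@H:3]2O3)cc1`. On the right are two molecules, the aryl furan `FC(F)(F)c1ccc(-[c:2]2[cH:8][cH:1]o[cH:3]2)cc1` and acetylene `[CH:9]#[CH:7]`. Two bonds break, C1-C9 and C3-C7, and the drawing shows no new bond between atoms that were apart. Within the ring that becomes the furan, written with alternating bonds, C1-C8 rises to a double bond and C2-C3 rises to a double bond, while C8-C2 drops to a single bond. C7-C9 rises to a triple bond in the acetylene, which holds C7, C9 and their two hydrogens.

The level is B3LYP-D3(BJ)/def2-SVP in the gas phase, for geometries and harmonic frequencies too; both reaction energies are taken between the separate, relaxed molecules of the two sides, the reactant side's energy being taken off the product side's; the class is one in which one molecule becomes two. The electronic reaction energy of this step, 15.1 kcal/mol, becomes 11.0 kcal/mol with zero-point energy: the correction amounts to -4.1 kcal/mol. Every vibration keeps some energy even at absolute zero, its zero-point energy; one molecule ends as two, so some vibrations have turned into free motion, and the product side holds less zero-point energy. Taking every class together, over 8,144 computed steps in which one molecule becomes two, none larger than 24 non-hydrogen atoms, the correction has a median of -3.8 kcal/mol, and four in five lie between -5.0 kcal/mol and -2.4 kcal/mol; a step of an unknown class can go by this: take 3.8 kcal/mol off its electronic reaction energy, give or take 1.4 kcal/mol. Counting this class alone, 242 steps give a median correction of -3.8 kcal/mol, four in five between -4.4 kcal/mol and -3.0 kcal/mol; the step told here stands inside that range. The finer rule puts the reaction energy with zero-point energy of a further step of the class at its electronic reaction energy less 3.8 kcal/mol, margin 0.8 kcal/mol, that range's farthest reach from its median; such a margin covers the correction alone and says nothing of how accurate either reaction energy is. For this step the coarser estimate is 11.3 kcal/mol, the computed value 11.0 kcal/mol: 0.3 kcal/mol away, inside the coarser rule's margin of 1.4 kcal/mol. With the class's median instead, 15.1 kcal/mol less 3.8 kcal/mol makes 11.3 kcal/mol, 0.3 kcal/mol away from the computed 11.0 kcal/mol, inside the class's margin of 0.8 kcal/mol; here the two rules come equally near.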